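Which bonds have to be made and broken in `COC(OC)[C:3]([C:5](C)=[CH2:4])=[N+:1]=[N-:6]>>COC(OC)[C:3]1=[C:5](C)[CH2:4][N:6]=[N:1]1`? The step drawn here, read from left to right, is a 1,5-electrocyclisation of a vinyldiazo compound to a 3H-pyrazole. Take C4-N6: this new bond joins the outer nitrogen N6 to the methylene carbon C4. What does the reactant offer you for that? It is an open chain. The diazo unit stands on C3, with N1 bound to C3 and carrying the formal positive charge, and N6 at the outer end carrying the formal negative one. C3 also bears the dimethoxymethyl group, and a single bond links it to C5. C5 bears a methyl group and is doubly bonded to C4, the methylene end. What must the carbon chain do? C4-C5 drops to a single bond, and C5-C3 rises to a double bond, while C3-N1 drops to a single bond. And what is new in the product? A five-membered ring of C3, C5, C4, N6 and N1, with no formal charge on either nitrogen; C4 now bears N6 and its two hydrogens. Gas phase, electronic energies, barriers from the reactant at its lowest located minimum; the geometries come from B3LYP-D3(BJ)/def2-SVP. +0.2 kcal/mol: by so much this step's barrier moves from B3LYP-D3(BJ)/def2-SVP, 26.6 kcal/mol, to ωB97M-V/def2-TZVP, 26.8 kcal/mol. The median move among 99 steps of its class computed alike is +0.7 kcal/mol; the middle eight tenths reach from -0.3 kcal/mol to +1.2 kcal/mol: this step lies inside that span. In size the class's median move, +0.7 kcal/mol, stays under the allowance, so the allowance matters more; the ωB97M-V/def2-TZVP barrier of a next step computed alike is estimated from its B3LYP-D3(BJ)/def2-SVP barrier by adding the class's median, and 1.0 kcal/mol is the allowance: the sum lay that near in eight of ten or more of the steps counted. If nothing is added, this step's barrier at B3LYP-D3(BJ)/def2-SVP is 0.2 kcal/mol off the one at ωB97M-V/def2-TZVP; with the median added the sum reads 27.3 kcal/mol and misses by 0.5 kcal/mol: within the allowance; for this one step adding the median widens the miss. This step is itself among the 99 steps counted.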